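`CO/[CH:1]=[CH:9]/[CH:6]=[CH:5]/C.C[CH:3]=[O:7]>>CO[C@H:1]1[CH:9]=[CH:6][C@@H:5](C)[O:7][C@H:3]1C`

`C/[CH:5]=[CH:6]/[CH:9]=[CH:1]/C=O.C[CH:3]=[O:7]>>C[C@@H:5]1[CH:6]=[CH:9][C@H:1](C=O)[C@H:3](C)[O:7]1`

The two reactions shown share their class: either one, taken from left to right as drawn, is a hetero-Diels-Alder reaction of a diene with a heterodienophile.

The single change between the two reactions is the group on C1: the methoxy member carries a methoxy group there, bound through its oxygen, and the formyl member carries a formyl group, bound through its carbonyl carbon. The left-hand side of each reaction holds two separate molecules. One is an open-chain diene with the double bonds C1-C9 and C6-C5, joined by the single bond C9-C6, and with a methyl group on C5. The other is an aldehyde with the double bond C3-O7 and a methyl group on C3. The right-hand side of each reaction holds one molecule, a six-membered ring of C1, C9, C6, C5, O7 and C3. The same bonds change in both members. C1-C3 and C5-O7 are the new bonds. C1-C9, C6-C5 and C3-O7 each drop to a single bond, and C9-C6 rises to a double bond. The changed group sits directly on C1, an atom whose bonds change, on both sides of each reaction: at the end of the diene on the left, and on a ring atom bonded to C3 and C9 on the right.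

Neither the kind of energy nor the medium changes: each number is an electronic reaction energy in the gas phase; a difference of 1.0 kcal/mol or less is too close to call; above that, the lower reaction energy is the more negative or less positive one; for both members the reaction energy is taken between the separate, relaxed molecules of the two sides, right-hand side less left-hand side; at neither level is a structure relaxed again: reactants and products stand as optimised at B3LYP-D3(BJ)/def2-SVP.

The methoxy member's reaction energy at M06-2X/def2-TZVP amounts to -21.5 kcal/mol, the formyl member's to -22.6 kcal/mol, so that the formyl member lies 1.1 kcal/mol lower.

At ωB97M-V/def2-TZVP the reaction energy of the methoxy member is -22.2 kcal/mol and that of the formyl member -22.7 kcal/mol: a difference of 0.5 kcal/mol, too close to call.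

The difference, the formyl member's reaction energy less the methoxy member's, is itself a reaction energy: that of a formal exchange, the formyl member's reaction run forwards and the methoxy member's run backwards.

The shifts from M06-2X/def2-TZVP to ωB97M-V/def2-TZVP are -0.7 kcal/mol (the methoxy member) and -0.1 kcal/mol (the formyl member); the difference between the two changes by 0.6 kcal/mol, from -1.1 kcal/mol to -0.5 kcal/mol.

From 530 reactions of this class 527 pairs were formed and counted: the median sizes are 0.7 kcal/mol for the shift of a reaction energy and 0.2 kcal/mol for the change of a difference; in eight pairs out of ten the change stays at 0.5 kcal/mol or less; a lower member can be named at M06-2X/def2-TZVP in 373 pairs: at ωB97M-V/def2-TZVP the same member is lower in 354, the other in none, and the call is too close in 19; this pair is part of that count.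

For a pair of the class that was not counted, take the difference as it stands at M06-2X/def2-TZVP and use that value at ωB97M-V/def2-TZVP: eight pairs out of ten stay within 0.5 kcal/mol; the lower member stays the lower in 354 of 373 pairs that can be ranked; single reaction energies are shifted at least twice as much, 0.7 kcal/mol against 0.2 kcal/mol in the median; what is measured is the change of level, not the error of either level.

This pair's own difference changes by 0.6 kcal/mol between the two settings, outside the rule's 0.5 kcal/mol; and a ranking is possible at M06-2X/def2-TZVP (the formyl member lower) but not at ωB97M-V/def2-TZVP.

How often such an estimate holds was counted on some computed cases of the class; for further cases it may hold less often.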